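`C[C:4](C(=[OH+])/[CH:8]=[CH:7]/Cl)=[CH2:9]`

Chlorine sits on C7, a methyl group sits on C4, and a protonated carbonyl group stands between C4 and C8 in the cation on the left of this reaction: `C[C:4](C(=[OH+])/[CH:8]=[CH:7]/Cl)=[CH2:9]>>C[C+:4]1C(O)=[CH:8][C@H:7](Cl)[CH2:9]1`.

As drawn, from left to right, this step is a Nazarov cyclisation.

What does that cation hold? Its backbone is a chain of five carbons, C9, C4, the unlabelled carbonyl carbon, C8 and C7, with the methyl group as a branch at C4. Two carbon-carbon double bonds, C9-C4 and C8-C7, stand on either side of the carbonyl carbon. The positive charge is drawn on the oxygen, which bears one hydrogen.

What sits at the two ends of the chain? C9 is a methylene end with two hydrogens and no other group. C7 bears one hydrogen and the chlorine, and C8 next to it bears one hydrogen. C4 bears no hydrogen.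

Which bonds change? The new bond C9-C7 forms between those two chain ends. C9-C4 drops to a single bond, and C8-C7 drops to a single bond. No bond breaks.

What is new in the product? It is a cation with a five-membered carbon ring. The positive charge now stands on C4, the ring carbon with the methyl group. The former carbonyl carbon bears a hydroxyl group and a double bond to C8. C7 is a stereocentre, a ring carbon with its chlorine and one hydrogen.

Both barriers count from the reactant at its lowest located minimum, at B3LYP-D3(BJ)/def2-SVP in the gas phase, with geometries and harmonic frequencies of that level; in this class one molecule passes through the saddle point. Added here is the change in zero-point energy, the energy that a molecule's vibrations keep even at absolute zero. A correction of -0.9 kcal/mol leads from 18.6 kcal/mol in electronic energy to 17.7 kcal/mol with zero-point energy. Four in five of 133 counted reactions of the class show a correction from -1.0 kcal/mol to -0.5 kcal/mol, median -0.8 kcal/mol. A margin of 0.3 kcal/mol around the electronic barrier less 0.8 kcal/mol took in at least four in five of these reactions: keep it for a further reaction. 18.6 kcal/mol less 0.8 kcal/mol leaves 17.8 kcal/mol; computed: 17.7 kcal/mol; the gap, 0.1 kcal/mol, lies inside the margin.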